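Student: When `CC(C)/[CH:9]=[S+:8]/[O-:4].C[C:6]#[C:2]C(F)F>>CC(C)[C@H:9]1[S:8][O:4][C:6](C)=[C:2]1C(F)F` runs, which bonds change, how high is the barrier and what does the transition state look like?

Tutor: The forecaster's first thought on seeing the structures was that the carbon-sulfur-oxygen unit would act as a three-atom dipole and that the triple bond would supply the two-atom component. Let us put names to things before we go on. As drawn, from left to right, this step is a 1,3-dipolar cycloaddition of a sulfine (a thiocarbonyl oxide) to an alkyne. Partner A is `CC(C)/[CH:9]=[S+:8]/[O-:4]`, which bears O4, S8 and C9, and partner B is `C[C:6]#[C:2]C(F)F`, which bears C2 and C6.

Read the drawing with me. C9 carries the isopropyl group and is doubly bonded to S8, and S8 carries O4. C2 carries the difluoromethyl group, C6 carries a methyl group, and the two are joined by a triple bond. C9-C2 forms and O4-C6 forms. C9-S8 drops to a single bond. C2-C6, a triple bond in partner B, is a double bond in the product. The product is a ring of five atoms.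

Take the two new distances next. The forecaster pictured the oxygen as the nucleophilic end of partner A and the carbon as its electrophilic end. The forecaster reasoned that the difluoromethyl group on C2 would withdraw electrons from partner B and would make C6 the site a nucleophile would prefer. The forecaster argued that a forming carbon-oxygen bond would be shorter by nature than a forming carbon-carbon bond. It expected O4-C6 to be clearly the shorter of the two distances at the transition state.

Now the barrier. The forecaster judged partner A to be a reluctant dipole and partner B to be a stiff, poorly polarizable one. It expected the difluoromethyl group to be a weak activator. It thought that bending the linear alkyne toward the ring geometry would cost energy. It expected a strongly exothermic reaction on the other side of the account, since pi bonds would be traded for new single bonds. The forecaster concluded with one figure for the barrier. The forecaster judged that the transition state would be central, with moderate bond formation at both termini.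

Let us go to the calculation, one question at a time. The path runs in one stage. Take the carbon-carbon closure: the optimised structure has a C9-C2 distance of 2.27 Å at the transition state. The forecast of 2.30 Å for C9-C2 is 0.03 Å longer than the calculated value and counts as a hit. Beside it stands the carbon-oxygen closure, with an O4-C6 distance of 2.15 Å. The forecast of 2.02 Å for O4-C6 is 0.13 Å shorter than the calculated value and counts as a hit. To give those two distances a scale, the path ends with a C9-C2 distance of 1.52 Å at the product end of the path and an O4-C6 distance of 1.36 Å.

A word on terms: the bond orders are of Wiberg's kind, in the IAO basis and the charges are IAO charges, at B3LYP-D3(BJ)/def2-SVP. How far, then, have the bonds come? The bond order of C9-C2 at the transition state, 0.32, and that of O4-C6, 0.28, are about the same. Of the bonds that the partners bring, the structure shows C9-S8 with a bond order of 1.36 at the transition state, C2-C6 with a bond order of 2.40 and S8-O4 with a bond order of 1.15. C9-C2 has made 32% of its change in bond order, and O4-C6 has made 26% of its change in bond order. The two forming bonds have made 29% of their change in bond order on average. The pair comes with a synchronicity of 0.91 at the transition state. The blind forecast that the transition state would be central does not hold: this is an early transition state.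

Look at the charges on the four atoms that bond. On the oxygen terminus the path starts with a charge of -0.80 e on O4 at the reactant end of the path and reaches a charge of -0.71 e on O4 at the transition state. On the carbon terminus of partner A it starts with a charge of -0.35 e on C9 at the reactant end of the path and reaches a charge of -0.27 e on C9 at the transition state. In partner B the path opens with a charge of -0.14 e on C2 at the reactant end of the path and comes to a charge of -0.17 e on C2 at the transition state. Its neighbour opens with a charge of 0.04 e on C6 at the reactant end of the path and comes to a charge of 0.10 e on C6 at the transition state. Over each whole partner the calculation has a net charge of 0.00 e on partner A at the transition state and a net charge of 0.00 e on partner B at the transition state.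

Now the energies, and here energies are given in electronic energy at M06-2X/def2-TZVP//B3LYP-D3(BJ)/def2-SVP in the gas phase, unless something else is named, and a barrier is counted from the complex of the two partners. Among the frontier orbitals of the partners, the gap from the HOMO of partner B to the LUMO of partner A at B3LYP-D3(BJ)/def2-SVP, 5.9 eV, is smaller than the gap from the HOMO of partner A to the LUMO of partner B at B3LYP-D3(BJ)/def2-SVP, 6.9 eV. The step as a whole comes with a reaction energy in electronic energy between the minima at the two ends of the path at M06-2X/def2-TZVP//B3LYP-D3(BJ)/def2-SVP in the gas phase that comes to -50.2 kcal/mol. For the climb itself, the calculation gives a barrier of 24.4 kcal/mol in electronic energy above the complex of the two partners at M06-2X/def2-TZVP//B3LYP-D3(BJ)/def2-SVP in the gas phase. The blind forecast of 24.0 kcal/mol for the barrier in electronic energy above the complex of the two partners at M06-2X/def2-TZVP//B3LYP-D3(BJ)/def2-SVP in the gas phase lies 0.4 kcal/mol under the calculated value and counts as a hit.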